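What did the forecaster have to go on? The drawn structures, the four bonds that change, and the kind of calculation that was to answer; of the numbers, nothing. The reactant is `C[CH:6]([N:7](N)N)[CH2:3][OH:5]` and the product is `C[CH:6]([OH:5])[CH2:3][N:7](N)N`. In the reactant the hydroxyl oxygen O5 sits on the methylene carbon C3, and N7, which bears two amino groups, sits on C6, the carbon that also carries the methyl group. In the product the two groups have changed places. C3-O5 breaks and C6-N7 breaks, while C3-N7 forms and C6-O5 forms. The four reacting atoms make a ring of four at the saddle point.

What has to be known to name a barrier from that alone? The forecaster reasoned that both groups would shift in a single event, with each heteroatom bridging the two carbons. It thought that no charge would be separated and, mistakenly, that no lone pair could carry out a true displacement; in fact the one on N7 is placed to attack C3 as a neighbouring group. The forecaster argued that both carbons would have to take on a fifth partner at once, so it expected a barrier above that of an ordinary substitution. On the position of the transition state, the forecaster judged the two sides to be close in energy, with the product expected to be only slightly the more stable. The forecaster concluded that a symmetric swap between such sides should give a central transition state. It expected the two carbon-oxygen distances there to be equal, each stretched to a value between a single bond and a nonbonded contact.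

Where do the four atoms stand at the saddle point? The calculation gives 1.68 Å for C3-N7 and 2.26 Å for C6-O5 and 2.20 Å for C3-O5 and 1.73 Å for C6-N7 at the transition state. Of the two distances to oxygen, C3-O5 at the transition state, 2.20 Å, is shorter than C6-O5, 2.26 Å.

Distances alone do not say how much bonding is left, and a second measure is needed: by bond order is meant the Wiberg bond order in the IAO basis, by charge the IAO charge, at B3LYP-D3(BJ)/def2-SVP on the data set's geometries. On the two new bonds, the bond order of C3-N7 at the transition state, 0.64, is larger than that of C6-O5, 0.19. On the two old ones, the bond order of C6-N7 at the transition state, 0.60, is larger than that of C3-O5, 0.22. What charge does the oxygen carry in that picture? The calculation puts -0.91 e on O5 at the transition state, beside -0.01 e on N7. With that much charge on a nearly detached oxygen, the guess that no charge would be separated does not hold.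

How far has each bond changed? For the bonds to oxygen, C3-O5 has made 80% of its change in bond order, and C6-O5 has made 17% of its change in bond order. For the bonds to nitrogen, C3-N7 has made 65% of its change in bond order, and C6-N7 has made 40% of its change in bond order. Over the whole ring, on average the four forming and breaking bonds stand at 50% of their change in bond order.

How high, then, is this saddle point? A convention must be fixed before any energy: what follows is electronic energy at B3LYP-D3/TZVP in the gas phase wherever nothing else is named, with each barrier counted from the reactant as the data set optimised it on its own. The energies are the RGD1 data set's own, at B3LYP-D3/TZVP; the set assigned the saddle point to this reaction with a trained classifier and reports no path followed from it at a DFT level; bond orders and charges are ours, at B3LYP-D3(BJ)/def2-SVP on the data set's geometries. The calculation gives a 79.1 kcal/mol barrier in electronic energy at B3LYP-D3/TZVP in the gas phase (above the reactant as the data set optimised it on its own). Between the two sides it gives a -4.5 kcal/mol reaction energy in electronic energy at B3LYP-D3/TZVP in the gas phase (between the molecules of the two sides, each as the data set optimised it on its own). For the way back it gives a reverse barrier in electronic energy at B3LYP-D3/TZVP in the gas phase (above the product as the data set optimised it on its own) that comes to 83.6 kcal/mol.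

Now the verdicts, item by item. On the position of the transition state: the blind forecast that the transition state would be central holds: this is a central transition state. On the breaking bond to oxygen: the blind forecast of 1.95 Å for C3-O5 at the transition state is 0.25 Å shorter than the calculated value. On the forming bond to oxygen: the forecast of 1.95 Å for C6-O5 is 0.31 Å shorter than the calculated value. On the height: the blind forecast of 55.0 kcal/mol for the barrier in electronic energy at B3LYP-D3/TZVP in the gas phase (above the reactant as the data set optimised it on its own) lies 24.1 kcal/mol under the calculated value.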